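`C[c:2]1[n:1][n:9][n:5](-c2cccc(OC(F)(F)F)c2)[n:7]1`

I start with what is drawn. Each member has a five-membered ring of C2, N1, N9, N5 and N7. C2 carries a methyl group. N5 carries an aryl ring. For the trifluoromethoxy member the step reads `C[c:2]1[n:1][n:9][n:5](-c2cccc(OC(F)(F)F)c2)[n:7]1>>C[C:2]#[N+:7][N-:5]c1cccc(OC(F)(F)F)c1.[N:1]#[N:9]`. Two bonds must break: C2-N1 and N5-N9. N1 and N9 leave as dinitrogen. What stays behind is drawn with a positive N7 and a negative N5.

Now the one change. The aryl ring bears a group at its meta position: trifluoromethoxy in one member, ethoxy in the other. That group stands on no atom that loses a bond, and on no atom next to one. It sits out on the aryl ring, beyond N5.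

I turn to what the forecaster reasoned from these structures. The forecaster reasoned that N5 would gather negative charge as N5-N9 lengthened. A group drawing electron density out of the aryl ring should stabilise that charge. The forecaster judged trifluoromethoxy to be strongly withdrawing by induction and ethoxy to be weakly donating. It expected the trifluoromethoxy member to have the lower barrier. The forecaster reasoned that the meta position would pass on only a weak effect, and it expected the gap to stay narrow.

I need energies now. The level is ωB97M-V/def2-TZVP//B3LYP-D3(BJ)/def2-SVP in the gas phase and the energies are given in electronic energy, unless something else is named; a barrier is counted from the minimum at the reactant end of the path. I begin with the order of the two members. The blind forecast that the trifluoromethoxy member would have the lower barrier holds: the barrier in electronic energy above the minimum at the reactant end of the path at ωB97M-V/def2-TZVP//B3LYP-D3(BJ)/def2-SVP in the gas phase for the trifluoromethoxy member, 45.5 kcal/mol, is lower than that for the ethoxy member, 47.1 kcal/mol. The blind forecast of 1.2 kcal/mol for the gap by which the trifluoromethoxy member would lie below the other, both barriers taken in electronic energy above the minimum at the reactant end of the path at ωB97M-V/def2-TZVP//B3LYP-D3(BJ)/def2-SVP in the gas phase, came out 0.4 kcal/mol too small, which counts as a hit. I carry one difference forward: the barrier in electronic energy above the minimum at the reactant end of the path at ωB97M-V/def2-TZVP//B3LYP-D3(BJ)/def2-SVP in the gas phase of the ethoxy member lies 1.6 kcal/mol above that of the trifluoromethoxy member.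

Next I look at each member's transition state. N5 carries the aryl ring. I ask about N5-N9, then about C2-N1. By bond order is meant the Wiberg bond order in the IAO basis, at B3LYP-D3(BJ)/def2-SVP. The two members are about the same in the C2-N1 distance, the N5-N9 distance, the share of its change in bond order that C2-N1 has made and the share of its change in bond order that N5-N9 has made, all at the transition state.

Where on the path does each saddle point sit? The transition state is late in both members.

I commit to that and go on to where the step ends. The reaction energy in electronic energy between the minima at the two ends of the path at ωB97M-V/def2-TZVP//B3LYP-D3(BJ)/def2-SVP in the gas phase for the ethoxy member, 20.7 kcal/mol, is higher than that for the trifluoromethoxy member, 18.3 kcal/mol.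

One check remains, on the method that built the geometries. The trifluoromethoxy member has a 38.1 kcal/mol barrier in electronic energy above the minimum at the reactant end of the path at B3LYP-D3(BJ)/def2-SVP in the gas phase for the trifluoromethoxy member. The ethoxy member has a 39.7 kcal/mol barrier in electronic energy above the minimum at the reactant end of the path at B3LYP-D3(BJ)/def2-SVP in the gas phase for the ethoxy member.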